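`C[C:2](C)=[N+:6](C1CC1)[BH3-:4]>>C[CH:2](C)[N:6](C1CC1)[BH2:4]`

`CC(=O)OC[N+:6]([BH3-:4])=[C:2](C)C>>CC(=O)OC[N:6]([BH2:4])[CH:2](C)C`

The two reactions shown share their class: either one, taken from left to right as drawn, is a hydride shift from boron to carbon in the Lewis adduct of a borane and an imine.

The cyclopropyl member and the acetoxymethyl member share one labelled frame: the boron atom B4 is bonded to the nitrogen atom N6, and N6 is bonded to C2, which bears two methyl groups. On the left-hand side of each reaction stands a single molecule, the adduct, with a double bond C2-N6, a formal positive charge on N6, a formal negative charge on B4, and three hydrogens on B4, one of them H4. On the right-hand side stands a single molecule with no formal charges, two hydrogens on B4, and the former H4 on C2. In both members the right-hand side has the bond H4-C2, which the left-hand side lacks. The bond B4-H4 is gone, and C2-N6 drops to a single bond. The one group that differs between the members stands on N6: in the cyclopropyl member a three-membered carbon ring, joined through one ring carbon; in the acetoxymethyl member a methylene carbon bearing the oxygen of an acetate ester. N6 is itself an atom whose bonds change, and the group sits directly on it on both sides of each reaction.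

Only the kind of energy changes; level and medium stay B3LYP-D3(BJ)/def2-SVP and the gas phase; which member has the lower, that is the more negative, reaction energy is said only for differences above 1.0 kcal/mol; neither kind of energy has structures of its own: structures and harmonic frequencies are those of B3LYP-D3(BJ)/def2-SVP; for both members the reaction energy is taken between the reactant and the product, each at its lowest located minimum, right-hand side less left-hand side; the conditions behind a free energy are an ideal gas at 1 atm for each molecule, and 298.15 K.

The cyclopropyl member's reaction energy in electronic energy amounts to -24.1 kcal/mol, the acetoxymethyl member's to -25.2 kcal/mol; the difference comes to 1.1 kcal/mol, and the lower value belongs to the acetoxymethyl member.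

For the reaction energy in free energy the calculation returns -20.9 kcal/mol for the cyclopropyl member and -22.3 kcal/mol for the acetoxymethyl member; the acetoxymethyl member's reaction energy is the lower of the two, by 1.4 kcal/mol.

The difference, the acetoxymethyl member's reaction energy less the cyclopropyl member's, is itself a reaction energy: that of a formal exchange, the acetoxymethyl member's reaction run forwards and the cyclopropyl member's run backwards.

The shifts from electronic energy to free energy are +3.2 kcal/mol (the cyclopropyl member) and +2.9 kcal/mol (the acetoxymethyl member); that takes the difference from -1.1 kcal/mol to -1.4 kcal/mol: a change of 0.3 kcal/mol.

Within the class (130 counted pairs from 95 reactions), one reaction energy shifts by 2.0 kcal/mol and a pair's difference by 0.5 kcal/mol (median sizes); in eight pairs out of ten the difference changes by 1.1 kcal/mol at most; 86 pairs can be ranked in electronic energy, and in free energy the ranking is unchanged in 70, reversed in none and lost, as too close, in 16; this pair was itself counted for the class.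

For one more pair from the class, no correction is applied: the difference in electronic energy is taken over in free energy, and eight times out of ten that misses by 1.1 kcal/mol or less; in 70 of the 86 ranked pairs the lower member stays the same; for a single reaction energy the median shift is 2.0 kcal/mol: at least twice a difference's 0.5 kcal/mol; the 1.1 kcal/mol reflects how the differences scatter, not how accurate the harmonic treatment is.

The rule, applied to this pair, misses by 0.3 kcal/mol, within the 1.1 kcal/mol allowed; in electronic energy as in free energy, the lower reaction energy belongs to the acetoxymethyl member.

How often such an estimate holds was counted on some computed cases of the class; for further cases it may hold less often.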